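The problem as it is set: in `O=[C:4](CO)[CH:8]=[O:5]>>O=[C:4](CO)[O+:5]=[CH-:8]` one molecule rearranges, and the reacting atoms C4, C8 and O5 form a ring of three at the saddle point. How high is the barrier, and what are the C4-O5 and C4-C8 distances at the transition state? The data set of Grambow, Pattanaik and Green gives the saddle point and the energies at ωB97X-D3/def2-TZVP: electronic energies with zero-point energy in the gas phase, each side as the set optimised it. Ours, at B3LYP-D3(BJ)/def2-SVP on the set's geometries, are the bond orders (Wiberg, IAO basis), the IAO charges and any energy named at that level. The set checked that the motion of the imaginary mode fits the bonds that change, and it reports no path followed down from the saddle point.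

What has to be known before anything else is which bonds change. In the reactant, C4 bears a carbonyl oxygen, a hydroxymethyl group and the formyl carbon C8, and C8 is doubly bonded to O5. In the product, O5 sits between C4 and C8, with a formal positive charge on O5 and a formal negative charge on C8. So C4-O5 forms and C4-C8 breaks.

What would one guess without a computer? The forecaster reasoned that the reactant gives up a strong carbon-carbon bond and a carbonyl pi bond for a carbon-oxygen single bond and a poorly stabilised divalent carbon. It reasoned that the product should therefore stand high in energy, and that the barrier should be that cost plus an increment for the three-membered arrangement. The forecaster expected the saddle point to look like the product, so that the new bond would be close to a single bond and the old one would be stretched beyond bonding distance.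

How costly is the product? The calculation finds a 54.2 kcal/mol reaction energy. How high is the saddle point? The computed answer is a 66.9 kcal/mol barrier above the reactant. On that height, the blind forecast of 70.0 kcal/mol for the barrier came out 3.1 kcal/mol too high. What remains for the way back is a 12.7 kcal/mol reverse barrier above the product.

Where do the three atoms stand? The optimised saddle point has C4-O5 at 1.53 Å and C4-C8 at 1.81 Å at the transition state. For scale, the breaking bond shows a C4-C8 distance of 1.53 Å in the reactant, and the forming bond shows a C4-O5 distance of 1.41 Å in the product. The blind forecast of 1.75 Å for C4-O5 at the transition state came out 0.22 Å too long. As to the other bond, the forecast of 2.10 Å for C4-C8 came out 0.29 Å too long.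

How far have the bond orders changed? C4-O5 stands at 68% of its change in bond order, and C4-C8 stands at 52% of its change in bond order.

In short: a barrier of 66.9 kcal/mol above the reactant at ωB97X-D3/def2-TZVP; C4-O5 at 1.53 Å and C4-C8 at 1.81 Å at the transition state.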